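`FC(F)(F)[C:7]([CH:3]=[C:6]=[O:2])=[O:1].[CH2:4]=[O:8]>>FC(F)(F)[C:7]1=[CH:3][C:6](=[O:2])[O:8][CH2:4][O:1]1`

`FC(F)(F)[C:7]([CH:3]=[C:6]=[O:2])=[O:1].COC(=O)[CH:4]=[O:8]>>COC(=O)[C@@H:4]1[O:1][C:7](C(F)(F)F)=[CH:3][C:6](=[O:2])[O:8]1`

The two reactions shown share their class: either one, taken from left to right as drawn, is a [4+2] cycloaddition of an alpha-oxoketene with a carbonyl compound to a 1,3-dioxin-4-one.

A hydrogen on C4 in the hydrogen member is a methoxycarbonyl group in the methoxycarbonyl member, and that is the single change between the two drawings. The left-hand side of both reactions starts from one alpha-oxoketene, `[O:2]=[C:6]=[CH:3][C:7](=[O:1])C(F)(F)F`, which carries a trifluoromethyl group on C7. Its partner in the hydrogen member is formaldehyde, `[CH2:4]=[O:8]`; in the methoxycarbonyl member it is methyl glyoxylate, `COC(=O)[CH:4]=[O:8]`. The right-hand side holds one molecule in each case, `[O:2]=[C:6]1[CH:3]=[C:7](C(F)(F)F)[O:1][CH2:4][O:8]1` for the hydrogen member and `COC(=O)[C@H:4]1[O:8][C:6](=[O:2])[CH:3]=[C:7](C(F)(F)F)[O:1]1` for the methoxycarbonyl member. Each is a six-membered ring, and going round it you meet C7, C3, C6, O8, C4 and O1. Two new bonds join the two molecules in both reactions: O1-C4 forms, and C6-O8 forms. No pair of bonded atoms comes apart. Within the pieces, O1-C7 drops to a single bond, C3-C6 drops to a single bond, and C4-O8 drops to a single bond, while C7-C3 rises to a double bond. The changed group sits directly on C4, an atom whose bonds change. On the left-hand side C4 is the carbonyl carbon of the partner; on the right-hand side it is the ring carbon between O1 and O8, with the changed group attached outside the ring.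

Only the medium changes; the reaction energies stay electronic and at B3LYP-D3(BJ)/def2-SVP; the four numbers rest on the structures optimised in the gas phase; which member has the lower, that is the more negative, reaction energy is said only for differences above 1.0 kcal/mol; a reaction energy is, for both members, the difference between the separate, relaxed molecules of the two sides, left-hand side subtracted from right-hand side.

The reaction energies in the gas phase are -35.2 kcal/mol (the hydrogen member) and -32.2 kcal/mol (the methoxycarbonyl member): the hydrogen member is lower in reaction energy by 3.0 kcal/mol.

The hydrogen member has a reaction energy of -34.0 kcal/mol in a conductor-like polarizable continuum model of acetonitrile, the methoxycarbonyl member one of -30.4 kcal/mol; the two differ by 3.6 kcal/mol, with the hydrogen member the lower.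

Run the methoxycarbonyl member's reaction forwards and the hydrogen member's backwards, on paper: the energy of that exchange is the methoxycarbonyl member's reaction energy less the hydrogen member's.

From the gas phase to the conductor-like model of acetonitrile, +1.2 kcal/mol is the shift of the hydrogen member's reaction energy and +1.8 kcal/mol that of the methoxycarbonyl member's; the difference between the two changes by 0.6 kcal/mol, from +3.0 kcal/mol to +3.6 kcal/mol.

From 468 reactions of this class 824 pairs were formed and counted: a reaction energy shifts by 1.7 kcal/mol in the median, a difference by 0.5 kcal/mol (sizes only); eight in ten differences change by 1.1 kcal/mol at most; a lower member can be named in the gas phase in 551 pairs: in the conductor-like model of acetonitrile the same member is lower in 502, the other in 1, and the call is too close in 48; this pair is part of that count.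

For one more pair from the class, the difference in the gas phase is kept as the estimate in the conductor-like model of acetonitrile, with 1.1 kcal/mol either way covering eight cases out of ten; the ranking is kept in 502 of 551 ranked pairs; one reaction energy alone shifts by 1.7 kcal/mol in the median, at least double the 0.5 kcal/mol of a difference; agreement between the two settings is counted; the accuracy of the continuum model is a separate matter.

For this pair the rule is off by 0.6 kcal/mol, a miss within the 1.1 kcal/mol that covers eight pairs in ten; the ranking is the same both times: the hydrogen member lies lower in the gas phase and in the conductor-like model of acetonitrile.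

How often such an estimate holds was counted on some computed cases of the class; for further cases it may hold less often.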